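`CC[c:4]1o[cH:6][cH:3][cH:8]1.N#C[C:1](C#N)=[CH2:9]`

Two new single bonds have to be made, C4-C9 and C6-C1, and no bond is broken outright. The partners are `CC[c:4]1o[cH:6][cH:3][cH:8]1`, a five-membered ring with one oxygen atom that bears an ethyl group on C4, and `N#C[C:1](C#N)=[CH2:9]`, an alkene whose C1 bears two cyano groups and whose C9 is a methylene end. C4 and C6 are the two ring carbons next to the oxygen atom. Within the ring, C4-C8 drops to a single bond and C3-C6 drops to a single bond, while C8-C3 rises to a double bond. In the alkene, C9-C1 drops to a single bond. The product `CC[C@@:4]12O[C@@H:6]([CH:3]=[CH:8]1)[C:1](C#N)(C#N)[CH2:9]2` is bicyclic, with the oxygen atom bridging C4 and C6. At the saddle point the reacting atoms C4, C8, C3, C6, C1 and C9 form a ring of six atoms. The saddle point and the minima on both sides were optimised at B3LYP-D3(BJ)/def2-SVP, and every other level enters as a single point on those structures.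

How high is the barrier of this step, and by how much does the number differ when the same structures are evaluated at another level? A convention comes before any answer: energies are given in electronic energy at B3LYP-D3(BJ)/def2-SVP in the gas phase, unless something else is named, and a barrier is counted from the separated molecules. With the basis set of the geometries kept, going from B3LYP-D3(BJ)/def2-SVP to ωB97X-D/def2-SVP//B3LYP-D3(BJ)/def2-SVP, in electronic energy in the gas phase, raises the barrier, counted from the separated molecules, by 2.1 kcal/mol. With the other basis set, going from B3LYP-D3(BJ)/def2-SVP to ωB97X-D/6-311+G(d,p)//B3LYP-D3(BJ)/def2-SVP, in electronic energy in the gas phase, raises the barrier, counted from the separated molecules, by 3.0 kcal/mol.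

The barriers themselves are taken in the same order of levels. At the geometry's own level the calculation finds a barrier in electronic energy above the separated molecules at B3LYP-D3(BJ)/def2-SVP in the gas phase that comes to 6.6 kcal/mol. The single point that keeps the basis set yields a barrier in electronic energy above the separated molecules at ωB97X-D/def2-SVP//B3LYP-D3(BJ)/def2-SVP in the gas phase that comes to 8.7 kcal/mol. The remaining single point has a barrier in electronic energy above the separated molecules at ωB97X-D/6-311+G(d,p)//B3LYP-D3(BJ)/def2-SVP in the gas phase that comes to 9.6 kcal/mol.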